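`[H]/N=C/[CH2:9][C-:6]=[NH2+:7]>>[H]/N=C/[CH:9]=[CH:6]\[NH2:7]` is the first reaction, and `C=[C:11](C=O)[N+:4]#[C-:2]>>C=[C:11](C=O)[C:2]#[N:4]` is the second reaction. Each drawing has one molecule on the left and one on the right, and neither brings in a partner. Each left-hand molecule is an open structure with a pair of formal charges, one negative on a carbon and one positive on the nitrogen bonded to it, and each right-hand molecule is drawn with no formal charge at all. The discussion takes the two in turn, beginning each time with the atoms that change their neighbours.

The first reaction starts from a chain of five heavy atoms. At one end stands an imine: a nitrogen bearing one hydrogen, doubly bonded to a carbon that bears one hydrogen of its own. The imine carbon is joined to the methylene carbon C9, which carries H9 and one further hydrogen. C9 is joined in turn to C6, the carbon with the negative formal charge. C6 bears no hydrogen and is doubly bonded to N7, a nitrogen with two hydrogens and the positive formal charge. Counted off the drawing, the reactant has six bonds to hydrogen: one on the imine nitrogen, one on the imine carbon, two on C9 and two on N7.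

Which atoms have to change their neighbours? The right-hand side answers it. H9 leaves C9 and ends on C6, the adjacent carbon: C9-H9 breaks and C6-H9 forms. In the same step N7-C6 drops to a single bond and C6-C9 rises to a double bond. N7 is then an amino group on C6, with both of its hydrogens in place and its positive formal charge gone. C6 has shed its negative formal charge and now bears the former H9, while C9 bears one hydrogen. The count of bonds to hydrogen in the product is again six. The imine end appears among none of the changes: its nitrogen, its carbon and the double bond between them look the same on both sides. What stands at the end that was absent at the start is a carbon-carbon double bond one single bond away from the imine, with an amino group on its outer carbon. The calculation's saddle point has three of the four named atoms in a ring, and N7-C6 lies outside it.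

The level is ωB97M-V/def2-TZVP on geometries from B3LYP-D3(BJ)/def2-SVP in the gas phase throughout; each barrier is counted from the minimum at the reactant end of the path. A frequency calculation at B3LYP-D3(BJ)/def2-SVP gives the zero-point and thermal terms; the temperature is 298.15 K. For the first reaction, in kcal/mol: 31.8 in electronic energy, 29.0 with zero-point energy, 29.0 as an enthalpy, 29.0 as a free energy (harmonic, 1 atm), 29.0 as a free energy (low modes after Grimme, 1 M).

The second reaction starts from a branched molecule of six heavy atoms, with C11 at the branch. C11 bears three groups: a terminal methylene, to which it is doubly bonded; an aldehyde; and the isocyano group, attached through N4. Within the isocyano group N4, with the positive formal charge, is triply bonded to C2, the terminal carbon with the negative formal charge. The molecule has three bonds to hydrogen, two on the methylene carbon and one on the aldehyde carbon, and the drawing labels none of these hydrogens.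

On the right-hand side the group on C11 stands the other way round. C11-N4 breaks and C11-C2 forms. The triple bond between C2 and N4 is drawn on both sides, and N4 is now the terminal atom, so the isocyano group has become a cyano group. Both formal charges are gone. The methylene and the aldehyde look the same on both sides, and the three hydrogens keep their places. C11 began with two carbons and a nitrogen as its neighbours and ends with three carbons.

The barrier of the second reaction, kind by kind, in kcal/mol: 36.6 (electronic energy), 34.9 (with zero-point energy), 34.8 (enthalpy), 35.0 (free energy, harmonic, 1 atm), 35.0 (free energy, low modes after Grimme, 1 M).

Among the many contrasts between the two drawings, one concerns the atoms at the changing bonds: in the first reaction a hydrogen is among the atoms whose bonds form or break, in the second reaction none is; both start from one molecule and end as one; the two are paired because their electronic barriers lie within 5.0 kcal/mol, their heavy atoms within three, they share no molecule and are not of one class.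

The drawings also show a likeness in the charged carbon. In each reactant that carbon takes up a new bond, to a hydrogen in the first reaction and to a carbon in the second reaction. Its link to nitrogen fares differently in the two: in the first reaction a double bond becomes a single bond, and in the second reaction the triple bond is drawn on both sides. The first reaction has four bonds on its list of changes, and the second reaction has two. What moves in the first reaction is one hydrogen atom, passing between two carbons of a chain. What moves in the second reaction is a heavy-atom group, which changes its point of attachment on one carbon. The first reaction holds two nitrogens and no oxygen, the second reaction one nitrogen and one oxygen. Each molecule also has a part that stands aside from the change: the imine in the first reaction, the methylene and the aldehyde in the second reaction.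

A move of the standard state from 1 atm to 1 M changes neither free-energy barrier: one species goes in and one saddle point comes out in each reaction. Apart from the standard state, the last step moves the first reaction's barrier by 0.0 and the second's by 0.0 kcal/mol: the low modes' treatment after Grimme.

The second reaction's barrier is the higher in both: by 4.8 kcal/mol in electronic energy and by 6.0 kcal/mol in free energy (low modes after Grimme, 1 M), a gap wider by 1.2 kcal/mol. Zero-point energy changes the first reaction's barrier less the second's by -1.1, the step to enthalpy by +0.1, the step to free energy by -0.2 and the last step by 0.0 kcal/mol: -1.2 kcal/mol in all, from -4.8 kcal/mol in electronic energy to -6.0 kcal/mol in free energy (low modes after Grimme, 1 M); a plus raises the first reaction's barrier against the second's. No other step moves the gap as far as zero-point energy does; among pairs of this kind (a hydrogen at the changing bonds in one reaction alone; both from one molecule to one) drawn as this one is, computed alike, in which one step leads at all, it is that step in 74 of every 100. Zero-point energy shifts the first reaction's barrier by -2.8 and the second reaction's by -1.7 kcal/mol; 1.1 kcal/mol lies between the two steps, and the lower one is the first reaction's.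

C9-H9 joins H9 to the methylene carbon C9, which stands in the open chain between the imine carbon and C6. In the calculation, the first reaction has six modes above 2,500 cm-1 in the reactant and five at the saddle point; the second has three and three; in both the first count equals the number of bonds to hydrogen atoms; C9-H9, the one bond to hydrogen that breaks in the first reaction, stands beside one such mode that is missing at its saddle point; the second reaction has no bond to hydrogen that breaks and keeps every such mode. For the stretches of bonds to hydrogen and for everything else, of the two zero-point steps the modes above 2,500 cm-1 give -3.8 in the first reaction and 0.0 kcal/mol in the second, 3.8 kcal/mol apart, the lower in the first reaction; all other modes together give +1.0 in the first and -1.7 kcal/mol in the second. The present pair has H9 at the changing bonds of its first reaction, and in it the zero-point step is the lower where a hydrogen is among the atoms whose bonds form or break, as in 79 of 100 pairs of this kind; here every pair of the kind is counted, whichever step leads, and only the two zero-point steps are compared. Stretches of bonds to hydrogen make up the modes above 2,500 cm-1; the first reaction's saddle point has one such stretch fewer than the reactant, that of the bond to hydrogen that breaks, and that stretch's zero-point energy comes off the barrier; of the 3.8 kcal/mol that the modes above 2,500 cm-1 put between the two zero-point steps, all other modes together take back 2.7 kcal/mol.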